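How high is the barrier of the step `[OH:7][CH3:2].N[N:9]=[O:5]>>[O:7]=[CH2:2].N[NH:9][OH:5]`, and what does its transition state look like?

The forecaster could see the structures, the bonds that change, the level and the medium, and it could see no number of the calculation. Partner A is `[CH3:2][OH:7]`, which bears C2, H2, H7 and O7, and partner B is `N[N:9]=[O:5]`, which bears O5 and N9. Two bonds form, H7-N9 and H2-O5, and two break, O7-H7 and C2-H2, while C2-O7 rises to a double bond and N9-O5 drops to a single bond. At the transition state the reacting atoms form a ring of six atoms.

The forecaster reasoned that moving H7 from O7 onto a lone pair of N9 would be a polar, easy motion. For that reason it expected O7-H7 to stretch only modestly. The forecaster judged that breaking C2-H2 and delivering H2 to O5 would be the expensive part, since C2-H2 should be a strong bond. It argued that hydridic character at C2 would build up only as C2-O7 gained double-bond character. The forecaster expected H2-O5 to stay fairly long at the transition state. It reasoned that removing two hydrogens from partner A would cost more than saturating N9-O5 would give back. The forecaster concluded that the step should be mildly uphill. A slope of that kind should push the transition state toward the product side by a limited amount. The forecaster concluded that the transition state would be central on the path. It inferred its figure for the barrier from the inherent demand of the cyclic double transfer and from the mild climb of the step.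

Now to the calculation. The level is ωB97M-V/def2-TZVP//B3LYP-D3(BJ)/def2-SVP in the gas phase and the energies are given in electronic energy, unless something else is named; a barrier is counted from the separated molecules. For the step as a whole, the calculation gives a reaction energy in electronic energy between the separate, relaxed molecules of the two sides at ωB97M-V/def2-TZVP//B3LYP-D3(BJ)/def2-SVP in the gas phase that comes to 12.0 kcal/mol. For the climb to the saddle point, keeping the structures of the saddle point and of the minima on both sides as B3LYP-D3(BJ)/def2-SVP gave them, the barrier in electronic energy above the separated molecules in the gas phase is 38.6 kcal/mol at B3LYP-D3(BJ)/def2-SVP, 49.4 kcal/mol at M06-2X/def2-TZVP and 50.7 kcal/mol at ωB97M-V/def2-TZVP. The blind forecast of 36.0 kcal/mol for the barrier in electronic energy above the separated molecules at ωB97M-V/def2-TZVP//B3LYP-D3(BJ)/def2-SVP in the gas phase lies 14.7 kcal/mol under the calculated value.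

As for the course of the reaction, the path runs in one stage. On the distortion of the two partners, the electronic distortion energy of partner A at B3LYP-D3(BJ)/def2-SVP in the gas phase, 65.7 kcal/mol, is larger than that of partner B, 11.1 kcal/mol. Against that distortion stands an electronic interaction energy of -38.2 kcal/mol between the two distorted partners at the transition state at B3LYP-D3(BJ)/def2-SVP in the gas phase. For the frontier orbitals of the pair, the gap from the HOMO of partner B to the LUMO of partner A at B3LYP-D3(BJ)/def2-SVP, 7.8 eV, is larger than the gap from the HOMO of partner A to the LUMO of partner B at B3LYP-D3(BJ)/def2-SVP, 6.2 eV.

The geometry of the ring comes next. For the new bond to O5, the optimised structure has H2-O5 measuring 1.23 Å at the transition state, beside H2-O5 measuring 0.97 Å at the product end of the path. The blind forecast of 1.30 Å for H2-O5 at the transition state is 0.07 Å longer than the calculated value and counts as a hit. For the bond that H7 leaves, the computed path has O7-H7 measuring 1.29 Å, beside O7-H7 measuring 0.97 Å at the reactant end of the path. The blind forecast of 1.15 Å for O7-H7 at the transition state is 0.14 Å shorter than the calculated value. The ring also holds H7-N9 measuring 1.18 Å and C2-H2 measuring 1.39 Å.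

What remains is the electronic side of the saddle point and the place of the saddle point on the path. By bond order is meant the Wiberg bond order in the IAO basis, by charge the IAO charge, at B3LYP-D3(BJ)/def2-SVP. Between the partners, partner A has given up 0.20 e of charge at the transition state, and partner B has taken up 0.20 e of charge at the transition state. Within the ring, the bond order of H7-N9 at the transition state, 0.56, is larger than that of H2-O5, 0.46, and the bond order of O7-H7 at the transition state, 0.33, is smaller than that of C2-H2, 0.42. Measured against the two ends of the path, H7-N9 has made 61% of its change in bond order at the transition state, and O7-H7 has made 60% of its change in bond order. For the second hydrogen, C2-H2 has made 56% of its change in bond order, and H2-O5 has made 54% of its change in bond order. On average the four forming and breaking bonds stand at 58% of their change in bond order. The blind forecast that the transition state would be central holds: the saddle point is central.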